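In the reaction as drawn, `c1csc([C:4]#[CH:8])c1.C[BH:3]C>>C[B:3](C)/[CH:8]=[CH:4]/c1cccs1`, the groups at the reacting atoms can be read off directly. In the alkyne `[CH:8]#[C:4]c1cccs1`, C4 carries a thiophene ring, attached through the ring carbon next to sulfur, and C8, at the other end of the triple bond, carries one hydrogen. The thiophene ring has five members, four carbons and one sulfur. In the borane `C[BH:3]C`, B3 carries two methyl groups and the hydrogen H3. No other substituent stands on C4, C8 or B3, and neither partner bears a formal charge.

The step drawn here, read from left to right, is a hydroboration of an alkyne by a free monomeric borane, boron and hydrogen adding to one side over four centres.

The account of the step can be given atom by atom. C8-B3 forms, joining boron to the alkyne carbon that bears a hydrogen, the end away from the ring. C4-H3 forms, placing the hydrogen that came from boron on the carbon that bears the thiophene ring. B3-H3 breaks. Two bonds thus form and one breaks. C8-C4, a triple bond in the alkyne, is a double bond in the product `CB(C)/C=C/c1cccs1`.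

The neighbours of each reacting atom can then be compared between the two ends. B3 starts with two methyl groups and H3 and ends with the same two methyl groups and C8. C8 starts with its hydrogen and C4 and ends with that hydrogen, C4 and B3. C4 starts with the ring and C8 and ends with the ring, C8 and the former H3. In the product as drawn, the dimethylboryl group on C8 and the thiophene ring on C4 stand on opposite sides of the double bond. The methyl groups and the ring keep their attachments from one end of the step to the other.

This much is a matter of connectivity. The drawing names the bonds that differ between the two ends, but it assigns them no sequence and no extent at any point between those ends, and it carries no energy. For these, the evidence is the path traced from the saddle point down to both ends.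

Counted from the complex of the two partners, the energies are electronic, at B3LYP-D3(BJ)/def2-SVP in the gas phase; how far a bond has come is measured by the share made of its change in Wiberg bond order from end to end of the path. This step's barrier is 6.5 kcal/mol and its reaction energy -52.7 kcal/mol. At the saddle point C8-B3 measures 1.80 Å (bond order 0.51), C4-H3 measures 1.92 Å (bond order 0.09) and B3-H3 measures 1.24 Å (bond order 0.79). 25%: so far, on the mean, the three forming and breaking bonds have come at the saddle point; over 92 steps of the class, computed alike, the median is 28%, and the middle eight tenths run from 21% to 34%: this step lies inside that span. Halved at the median of their reaction energies, -48.9 kcal/mol, these steps show a median of 26% at the saddle points of the more downhill half and of 29% in the other half: 3 points apart, the more downhill half the less far along, but step by step the tie is weak (a correlation of +0.27 between reaction energy and progress; under +0.50): in this class the two halves do not part clearly; this step is of the more downhill half. From class to class: of the 167 classes computed alike, the third whose median reaction energies are the most downhill (-107.9 kcal/mol to -35.0 kcal/mol) has its classes' saddle points at a median of 26%, the middle third 39%, the third at the uphill end (-7.8 kcal/mol to +38.4 kcal/mol) 51%; this step's class, at -48.9 kcal/mol, is of the first third; for related steps textbooks know this direction, the more downhill the earlier the saddle point, as the Hammond postulate. Eight of ten or more of the steps of this step's class keep within 7 points of its median; allow for as much on a next step of the class.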